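What the forecaster had in front of it was a drawing: the structures on both sides, the bonds that change, the level and the medium. It had no number from the calculation. The step on the page is `[N-:9]=[N+:2]=[O:7].CN(C)C(=O)[C:5]1=[CH:4]CCC1>>CN(C)C(=O)[C@:5]12CCC[C@H:4]1[N:9]=[N:2][O:7]2`. As drawn, from left to right, this step is a 1,3-dipolar cycloaddition of nitrous oxide to an alkene. Partner A is `[N-:9]=[N+:2]=[O:7]`, which bears N2, O7 and N9, and partner B is `CN(C)C(=O)[C:5]1=[CH:4]CCC1`, which bears C4 and C5.

Anyone can read the next part off the drawing. Partner A is a three-atom chain, with N9 at one end, N2 in the middle and O7 at the other end. Partner B is a five-membered carbon ring with one double bond, between C4 and C5. C5 carries the dimethylamide group and C4 carries one hydrogen. Two bonds form, O7-C5 and N9-C4. The new five-membered ring holds O7, N2, N9, C4 and C5, and it shares C4 and C5 with the old ring. O7-N2 drops to a single bond, and C5-C4 drops to a single bond.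

Everything past the drawing was expectation. The forecaster reasoned that nitrous oxide would be a sluggish partner. It reasoned that the orbital levels of nitrous oxide would lie far from those of an ordinary alkene, so a large electronic reorganization should be needed at the transition state. It expected the dimethylamide group to do only a little to ease that. The forecaster expected the barrier to reflect that cost.

The forecaster expected the two new bonds to differ in length at the transition state. It thought that N9 would carry the nucleophilic character of partner A (probably a mistake, as the oxygen is usually taken to be the nucleophilic end of nitrous oxide) and that C4 would be the more electrophilic alkene carbon, so N9-C4 should be the shorter contact. It judged O7, on the same premise, to be the weak end of partner A and C5 to be the more substituted carbon, so O7-C5 should be the longer contact.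

The forecaster reasoned that partner A would have to bend and that partner B would have to pyramidalize at the alkene before bonding took hold. It also expected only a modest release of energy over the step. The forecaster concluded that the transition state would sit near the middle of the path.

Now to the calculation, starting with the height of the climb. One convention comes along with it: unless the sentence names something else, read every energy as electronic energy at ωB97M-V/def2-TZVP on geometries from B3LYP-D3(BJ)/def2-SVP in the gas phase and every barrier as measured from the complex of the two partners. For this pair the optimised path gives a barrier of 29.7 kcal/mol at ωB97M-V/def2-TZVP//B3LYP-D3(BJ)/def2-SVP in the gas phase, in electronic energy, above the complex of the two partners. The blind forecast of 29.0 kcal/mol for the barrier in electronic energy above the complex of the two partners at ωB97M-V/def2-TZVP//B3LYP-D3(BJ)/def2-SVP in the gas phase was 0.7 kcal/mol too low, which counts as a hit.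

Next come the two contacts at the saddle point, one at each end of partner A. The oxygen end shows O7-C5 measuring 2.20 Å at the transition state. The forecast of 2.40 Å for O7-C5 was 0.20 Å too long. At the nitrogen end the optimised structure has N9-C4 measuring 1.98 Å. The forecast of 2.15 Å for N9-C4 was 0.17 Å too long. The finished ring has O7-C5 measuring 1.44 Å at the product end of the path and N9-C4 measuring 1.47 Å. The transition state is s-cis, with the oxygen of the carbonyl group on C5 on the same side of its bond to C5 as the double bond C5-C4, and the reacting atoms form a ring of five atoms.

The electrons come next, and here bond orders are Wiberg bond orders in the IAO basis and charges are IAO charges, at B3LYP-D3(BJ)/def2-SVP. Partner A brings the HOMO of partner A at -9.4 eV at B3LYP-D3(BJ)/def2-SVP and the LUMO of partner A at -0.5 eV at B3LYP-D3(BJ)/def2-SVP. Partner B brings the HOMO of partner B at -6.3 eV at B3LYP-D3(BJ)/def2-SVP and the LUMO of partner B at -0.3 eV at B3LYP-D3(BJ)/def2-SVP. The gap from the HOMO of partner A to the LUMO of partner B at B3LYP-D3(BJ)/def2-SVP, 9.1 eV, is larger than the gap from the HOMO of partner B to the LUMO of partner A at B3LYP-D3(BJ)/def2-SVP, 5.8 eV. As for charge, partner B has given up 0.17 e of charge at the transition state, and partner A has taken up 0.17 e of charge at the transition state.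

The remaining question is how far each bond has travelled between the two ends of the path. The new contacts stand at O7-C5 with a bond order of 0.26 at the transition state and N9-C4 with a bond order of 0.43. The bonds of the two partners stand at O7-N2 with a bond order of 1.39, C5-C4 with a bond order of 1.42 and N9-N2 with a bond order of 2.09. Counted as progress, O7-C5 has made 29% of its change in bond order, and N9-C4 has made 44% of its change in bond order. Along the path the bonds change in one stage. On average the two forming bonds stand at 36% of their change in bond order at the transition state. The blind forecast that the transition state would be central does not hold: the transition state is early.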